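How high is the barrier of this step? You begin with the drawing, and you read it atom by atom. Here it is: `[Rh+2:3]<-1<-2<-3<-4(<-[n:1]5c(nccc5-c5[cH:5]c6c7c(Nc8ccccc8Oc7c5)n[nH:6]6)NC)(<-[c]5(C)[c]1(C)[c-]4(C)[c]3(C)[c]52C)[O:4]C(=[O:7])C>>[Rh+2:3]<-1<-2<-3<-4<-5(<-[c]6([c]4(C)[c]3([c]2([c-]16C)C)C)C)([c:5]1c(-c2[n:1]5c(NC)ncc2)cc2c3c(n[nH:6]c13)Nc1c(cccc1)O2)<-[O:4]=C([OH:7])C`

The step is a metalation of an aromatic carbon by rhodium, with the proton passed to a bound carboxylate. Before you read on, note where every figure in this walk comes from. The neural network potential OrbMol v2 gave geometries and energies.

What sits on the metal? In the starting complex Rh3 bears pentamethylcyclopentadienyl and acetate. The third partner is N1, a nitrogen of a six-membered ring that holds a second ring nitrogen and a methylamino group. That ring is joined to a benzene ring, and C5 is the neighbouring carbon of this benzene ring, still carrying H5. The same benzene ring shares its edges with a five-membered ring holding two adjacent nitrogens and with a seven-membered ring holding an oxygen and an amine nitrogen.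

Which atoms move? By the drawing, Rh3-C5 and H5-O7 form, and C5-H5 breaks. Rh3, N1, C5 and the carbons between them then form a five-membered ring, and the acetate has become acetic acid, held on the metal through O4.

Now the questions the drawing leaves open. How far does C5 stand from the metal before anything happens? At the start C5 touches Rh3, though the drawing shows no bond. At the outset Rh3-C5 is 2.43 Å, at the top 2.18 Å, at the finish 2.04 Å. What does H5 do on its journey? At the outset C5-H5 is 1.08 Å, at the top 1.35 Å. H5-O7 is 1.27 Å at the top and 0.99 Å at the finish. Does it travel in line? The angle C5-H5-O7 measures 175° at the top. And does H6, on a nitrogen of the five-membered ring beside C5, keep hold of O7? At the top the contact H6···O7 measures 3.5 Å; it is 2.0 Å at the outset and 4.0 Å at the finish. What happens to the other oxygen? Rh3-O4 goes from 2.08 Å at the outset to 2.12 Å at the top and to 2.18 Å at the finish.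

Take stock of the setting before you read the energies. The complex bears a single positive charge overall, and no counterion was included. The start is the form with one carboxylate arm free, and the cost of reaching it from the chelate is left out. OrbMol v2 approximates ωB97M-V/def2-TZVPD; a small network trained at that level on like steps corrected its electronic energies. The electronic energies contain no zero-point energy, while a hydrogen moves in this step. The measure is gas-phase electronic energy, from the first minimum. The path passes over a saddle point 17.8 kcal/mol above the start. The barrier belongs to one initial conformer. The step ends 7.7 kcal/mol above its start. From the finish you pay 10.1 kcal/mol for the reverse step. The remaining steps of the cycle were left out.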